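We write the reaction on the board, `COC(C[C:3]#[CH:7])OC.C[S:8][OH:9]>>COC(C[C:3](=[CH2:7])[S@:8](C)=[O:9])OC`, and start with the bonds: C7-H9 and C3-S8 have to form, and O9-H9 has to break. Reading the labels, H9 goes from O9 to the terminal carbon C7, and S8 attaches to the inner alkyne carbon C3. The triple bond C7-C3 ends as a double bond, and the single bond S8-O9 rises to a double bond. The two methoxy groups stay as drawn on both sides.

The step drawn here, read from left to right, is a syn addition of a sulfenic acid to an alkyne over five centres, giving the vinyl sulfoxide.

We have one saddle point between these structures, and we take it, with the minima on both sides, as optimised at B3LYP-D3(BJ)/def2-SVP. Every other level we discuss is a single point on those geometries. What do we ask of them? How high is the barrier at the geometry's own level, how far does that number differ at each other level, and what does each level give for the reaction energy?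

The setting, unless another is named: electronic energy, B3LYP-D3(BJ)/def2-SVP, the gas phase, with a barrier measured from the separated molecules.

We start with the geometry's own level, where the calculation gives a barrier that comes to 6.9 kcal/mol in electronic energy above the separated molecules at B3LYP-D3(BJ)/def2-SVP in the gas phase. Across the whole step, from the two molecules to the vinyl sulfoxide, we have a reaction energy of -27.9 kcal/mol in electronic energy between the separate, relaxed molecules of the two sides at B3LYP-D3(BJ)/def2-SVP in the gas phase.

What becomes of those two numbers when we change the basis set alone? The single point on our saddle point returns a barrier that comes to 8.6 kcal/mol in electronic energy above the separated molecules at B3LYP-D3(BJ)/def2-TZVP//B3LYP-D3(BJ)/def2-SVP in the gas phase. From B3LYP-D3(BJ)/def2-SVP to B3LYP-D3(BJ)/def2-TZVP//B3LYP-D3(BJ)/def2-SVP the barrier, counted from the separated molecules, rises by 1.7 kcal/mol; both barriers are in electronic energy in the gas phase. For the step as a whole we now write a reaction energy of -31.6 kcal/mol in electronic energy between the separate, relaxed molecules of the two sides at B3LYP-D3(BJ)/def2-TZVP//B3LYP-D3(BJ)/def2-SVP in the gas phase.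

Next on the board goes B3LYP/6-31G(d). Here we find a barrier that comes to 13.5 kcal/mol in electronic energy above the separated molecules at B3LYP/6-31G(d)//B3LYP-D3(BJ)/def2-SVP in the gas phase. From B3LYP-D3(BJ)/def2-SVP to B3LYP/6-31G(d)//B3LYP-D3(BJ)/def2-SVP the barrier, counted from the separated molecules, rises by 6.6 kcal/mol; both barriers are in electronic energy in the gas phase. Between the two sides of the step we have a reaction energy of -23.7 kcal/mol in electronic energy between the separate, relaxed molecules of the two sides at B3LYP/6-31G(d)//B3LYP-D3(BJ)/def2-SVP in the gas phase.

Now we turn to M06-2X/6-31G(d). There we meet a barrier that comes to 12.4 kcal/mol in electronic energy above the separated molecules at M06-2X/6-31G(d)//B3LYP-D3(BJ)/def2-SVP in the gas phase. From B3LYP-D3(BJ)/def2-SVP to M06-2X/6-31G(d)//B3LYP-D3(BJ)/def2-SVP the barrier, counted from the separated molecules, rises by 5.5 kcal/mol; both barriers are in electronic energy in the gas phase. The step as drawn carries a reaction energy of -25.8 kcal/mol in electronic energy between the separate, relaxed molecules of the two sides at M06-2X/6-31G(d)//B3LYP-D3(BJ)/def2-SVP in the gas phase.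

Then we change the basis set alone once more and write down M06-2X/6-311+G(d,p). Its single point yields a barrier that comes to 15.4 kcal/mol in electronic energy above the separated molecules at M06-2X/6-311+G(d,p)//B3LYP-D3(BJ)/def2-SVP in the gas phase. From B3LYP-D3(BJ)/def2-SVP to M06-2X/6-311+G(d,p)//B3LYP-D3(BJ)/def2-SVP the barrier, counted from the separated molecules, rises by 8.5 kcal/mol; both barriers are in electronic energy in the gas phase. For the two sides of the step we note a reaction energy of -19.5 kcal/mol in electronic energy between the separate, relaxed molecules of the two sides at M06-2X/6-311+G(d,p)//B3LYP-D3(BJ)/def2-SVP in the gas phase.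

One level remains, ωB97X-D/def2-TZVP. On our saddle point the calculation has a barrier that comes to 12.7 kcal/mol in electronic energy above the separated molecules at ωB97X-D/def2-TZVP//B3LYP-D3(BJ)/def2-SVP in the gas phase. From B3LYP-D3(BJ)/def2-SVP to ωB97X-D/def2-TZVP//B3LYP-D3(BJ)/def2-SVP the barrier, counted from the separated molecules, rises by 5.8 kcal/mol; both barriers are in electronic energy in the gas phase. And the step as a whole comes with a reaction energy of -31.1 kcal/mol in electronic energy between the separate, relaxed molecules of the two sides at ωB97X-D/def2-TZVP//B3LYP-D3(BJ)/def2-SVP in the gas phase.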